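What happens in this step, atom by atom, and how do I put a number on it?

Read the groups off the drawing before anything else: `c1ccc([C:4]([CH:1]=[CH2:5])=[N+:3]=[N-:2])cc1>>c1ccc([C:4]2=[CH:1][CH2:5][N:2]=[N:3]2)cc1`.

As drawn, from left to right, this step is a 1,5-electrocyclisation of a vinyldiazo compound to a 3H-pyrazole.

On the left stands one open-chain molecule. C4 is the diazo carbon, and it carries the phenyl group and the vinyl group. From C4 the diazo group runs through N3, which bears the formal plus charge, to N2, which bears the formal minus charge. In the other direction the vinyl group runs through C1 to C5, a methylene end. The chain C5, C1, C4, N3, N2 has C5 and N2 at its two ends.

On the right stands one molecule with a five-membered ring, and it bears no formal charges. The ring is made of the atoms of that chain. The new bond is C5-N2, the one bond that forms, and it closes the ring. No pair of atoms joined on the left comes apart on the right. C1-C5 drops to a single bond, and C1-C4 rises to a double bond. The carbon-nitrogen bond at the diazo carbon is drawn double on the left and single on the right.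

In this class one molecule becomes another; the level is B3LYP-D3(BJ)/def2-SVP in the gas phase, for geometries and harmonic frequencies too; the two reaction energies told here are taken between the reactant and the product, each at its lowest located minimum, as the product side's energy less the reactant side's; 298.15 K, every species an ideal gas at 1 atm.

This step's reaction energy is -8.7 kcal/mol in electronic energy and -6.3 kcal/mol in free energy: a correction of +2.4 kcal/mol.

The entropy term alone comes to +1.9 kcal/mol: as many molecules leave as entered, and what changes is mostly vibration; the remaining +0.5 kcal/mol of the correction comes from zero-point energy and thermal enthalpy.

Across all classes, over 14,077 computed steps in which one molecule becomes another (none larger than 26 non-hydrogen atoms), the corrections centre on a median of 0.0 kcal/mol, with four in five between -1.7 kcal/mol and +2.8 kcal/mol; so a step of no known class is estimated by its electronic reaction energy unchanged, with 2.8 kcal/mol as the margin.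

Within the class, over 97 counted steps, the correction has its median at +1.8 kcal/mol; +1.0 kcal/mol to +2.4 kcal/mol holds four of five; the step told here stands at the upper end of that range.

For a further step of the class: add 1.8 kcal/mol to its electronic reaction energy to obtain the one in free energy; margin 0.8 kcal/mol (how far that range reaches from its median); a margin here is on the correction alone, not on the reaction energy's own accuracy.

This step by the coarser rule: -8.7 kcal/mol unchanged, against -6.3 kcal/mol from the calculation, a gap of 2.4 kcal/mol, inside that rule's margin of 2.8 kcal/mol.

By the class's median, -8.7 kcal/mol plus 1.8 kcal/mol, the estimate for this step is -6.9 kcal/mol: a gap of 0.6 kcal/mol to the computed -6.3 kcal/mol, inside the class's margin of 0.8 kcal/mol; of the two the class's rule lands nearer.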